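What can be read off the structures before any energy is asked for? In `CC[CH2:7][C:1](=O)[CH:9]=[N+:4]=[N-:5]` the carbonyl carbon C1 carries the methylene C7 of a propyl chain on one side and the diazo carbon C9 on the other; C9 bears one hydrogen and the two nitrogens N4 and N5. The products are `CC[CH2:7][CH:9]=[C:1]=O` and `[N:4]#[N:5]`. C9-N4 breaks, C7-C1 breaks and C7-C9 forms, all in the same step, and the ethyl remainder of the chain is untouched.

How costly should that be? The forecaster reasoned that the conjugation between carbonyl and diazo unit stabilises the reactant and that energy would be needed to distort it. It reasoned that a carbon-carbon bond would have to be partly broken while the nitrogen had only partly left. The forecaster judged that a primary alkyl carbon migrates reasonably well and that it should have no special help. For the reaction energy, the forecaster argued that a very strongly bound dinitrogen and a stable cumulated ketene should release more energy than the barrier asks for.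

A barrier means nothing until its convention is fixed: barriers are counted from the reactant at its lowest located minimum; unless something else is named they are given in electronic energy, in the gas phase, at ωB97M-V/def2-TZVP//B3LYP-D3(BJ)/def2-SVP. For the climb to the saddle point the calculation gives a 33.8 kcal/mol barrier in electronic energy above the reactant at its lowest located minimum at ωB97M-V/def2-TZVP//B3LYP-D3(BJ)/def2-SVP in the gas phase. On that height, the blind forecast of 29.0 kcal/mol for the barrier in electronic energy above the reactant at its lowest located minimum at ωB97M-V/def2-TZVP//B3LYP-D3(BJ)/def2-SVP in the gas phase came out 4.8 kcal/mol too low. What of the other side of the hill? The products lie at a -32.6 kcal/mol reaction energy in electronic energy between the separate, relaxed molecules of the two sides at ωB97M-V/def2-TZVP//B3LYP-D3(BJ)/def2-SVP in the gas phase. The blind forecast of -36.0 kcal/mol for the reaction energy in electronic energy between the separate, relaxed molecules of the two sides at ωB97M-V/def2-TZVP//B3LYP-D3(BJ)/def2-SVP in the gas phase came out 3.4 kcal/mol too low. In electronic energy at this level, the guess that the step would release more energy than the barrier asks for did not hold.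

Which kind of energy is being quoted? With the vibrational ground level included, the saddle point stands at a 30.3 kcal/mol barrier in electronic energy with zero-point energy above the reactant at its lowest located minimum at ωB97M-V/def2-TZVP//B3LYP-D3(BJ)/def2-SVP in the gas phase. The thermal terms lead to a 31.0 kcal/mol barrier in enthalpy above the reactant at its lowest located minimum at ωB97M-V/def2-TZVP//B3LYP-D3(BJ)/def2-SVP in the gas phase. Next comes a 29.2 kcal/mol barrier in free energy (harmonic, 1 atm) above the reactant at its lowest located minimum at ωB97M-V/def2-TZVP//B3LYP-D3(BJ)/def2-SVP in the gas phase. How much rests on the treatment of the softest vibrations? With them handled differently, going from electronic energy to free energy (low modes after Grimme, 1 atm) at B3LYP-D3(BJ)/def2-SVP in the gas phase lowers the barrier, counted from the reactant at its lowest located minimum, by 4.3 kcal/mol. The standard state of a free energy for dissolved species is a fixed concentration of one mole per litre in place of a fixed gas pressure. On that state the computed value is a 29.5 kcal/mol barrier in free energy (low modes after Grimme, 1 M) above the reactant at its lowest located minimum at ωB97M-V/def2-TZVP//B3LYP-D3(BJ)/def2-SVP in the gas phase.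

What remains to be known is how the figure depends on the level: keeping the structures of the saddle point and of the minima on both sides as B3LYP-D3(BJ)/def2-SVP gave them, the barrier in electronic energy above the reactant at its lowest located minimum in the gas phase is 44.1 kcal/mol at B3LYP-D3(BJ)/def2-SVP, 41.0 kcal/mol at B3LYP/6-31G(d), 40.9 kcal/mol at M06-2X/6-31G(d), 38.1 kcal/mol at ωB97X-D/6-311+G(d,p) and 33.8 kcal/mol at ωB97M-V/def2-TZVP. Against the geometry's own level, going from B3LYP-D3(BJ)/def2-SVP to ωB97X-D/6-311+G(d,p)//B3LYP-D3(BJ)/def2-SVP, in electronic energy in the gas phase, lowers the barrier, counted from the reactant at its lowest located minimum, by 6.0 kcal/mol.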